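Here is our step on the board: `[Au+:4]<-1(<-[P:1](C(C)(C)C)(c2c(cccc2)-c2ccccc2)C(C)(C)C)<-[C:5](CN[C:3](c2nc(-n3nc(-c4ccc(cc4)C)cc3C(F)(F)F)sc2)=[O:2])#[CH:6]1>>[Au:4](/[CH:6]=[C:5]1\C[NH+]=[C:3]([O:2]1)c1csc(-n2nc(-c3ccc(cc3)C)cc2C(F)(F)F)n1)<-[P:1](c1c(-c2ccccc2)cccc1)(C(C)(C)C)C(C)(C)C`. We start at the far end, at the tolyl ring on the pyrazole. That pyrazole also carries a trifluoromethyl group, and through a ring nitrogen it sits on a thiazole. The thiazole carries the amide carbon C3, with O2 on it. From C3 we walk through the amide nitrogen and a methylene to the alkyne carbon C5, then on to the terminal carbon C6, and Au4 holds C5 and C6 side-on. At the start Au4 holds a biphenylyl di-tert-butylphosphine. The step is the closure of a five-membered ring by an amide oxygen on a gold-bound alkyne. By the drawing, C5-O2 forms while Au4-C5 breaks. This is a single step of the cycle, from a complex treated as formed. The system is a singly charged cation, treated without a counterion. The source of both energies and geometries is a neural network potential, OrbMol v2. Now we put up the forecast.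

The forecaster saw the drawing, the kind of step, the method and a note on the starting form, but no number. The forecaster reasoned that the strongly donating phosphine tempered the bound alkyne only a little, leaving the cationic gold a good activator, and that the bulk over the metal suited attack from the opposite side of the alkyne, through a five-membered exo closure at C5. It took the alkyne to sit unevenly from the outset, with the metal nearer C6, since C5 carried the alkyl substituent and could better bear positive charge. As O2 came in, it pictured the metal slipping further toward C6 and ending in a vinyl gold bond. It rated the amide oxygen a good neutral nucleophile, a little weakened by the electron-poor thiazole on C3. Charge separation, it argued, cost nothing in the gas phase, as the cation simply moved from the metal-alkyne unit to the oxazolinium-like ring; the real costs lay in bending the tether, turning the amide into the reactive conformation and partly losing the side-on hold. It judged that weak contacts between the amide and the cationic unit at the start could add a little to the barrier. It settled on a moderate barrier and a saddle point early to middling, with slippage running largely ahead of bond formation.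

Now the calculation, and we follow the metal first. In the starting form Au4-C5 is 2.33 Å, at the top of the barrier 2.69 Å, in the final form 2.99 Å. On Au4-C5 in the transition state the forecaster offered 2.60 Å, which is 0.09 Å too short. Au4-C6 moves from 2.25 Å in the starting form to 2.12 Å at the top of the barrier and to 2.06 Å in the final form. Then we turn to the new ring bond. At the top of the barrier C5-O2 is 2.12 Å, in the final form 1.48 Å. For C5-O2 at the saddle point the forecast was 2.03 Å, 0.09 Å too short. C6-C5 comes to 1.24 Å at the top of the barrier, against 1.22 Å in the starting form and 1.31 Å in the final form. O2-C3 is 1.23 Å at the top of the barrier, against 1.22 Å in the starting form and 1.29 Å in the final form. The angle P1-Au4-C6 is 177° at the top of the barrier and 175° in the final form. OrbMol v2 imitates ωB97M-V/def2-TZVPD; a small network trained at this level on like steps corrected its electronic energies. With the geometry on the board, we turn to the energies. Barriers are counted from the starting minimum, as gas-phase electronic energy. We read a 14.2 kcal/mol barrier for this closure. A single starting conformer underlies the barrier. End minus start is 0.7 kcal/mol, too little to call one the lower. The guess of 11.0 kcal/mol for the barrier was 3.2 kcal/mol too low.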